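`C=C[N:8]=[N+:6]=[N-:7].O=C1OC[CH:9]=[CH:2]1`

Start with the ring of five reacting atoms at the saddle point, N8, N6, N7, C2 and C9, and with the reaction that holds them: `C=C[N:8]=[N+:6]=[N-:7].O=C1OC[CH:9]=[CH:2]1>>C=C[N:8]1[N:6]=[N:7][C@@H:2]2C(=O)OC[C@H:9]12`. What can you read off the drawing? On the left you have a chain of three nitrogens, with a vinyl group on N8 and N7 at the open end. Beside it stands a five-membered lactone ring. Its double bond joins C2, the neighbour of the carbonyl carbon, to C9, the neighbour of the methylene carbon. Which bonds must form? Two: N8-C9 forms, and N7-C2 forms. In the same step C9-C2 drops to a single bond, and so does N8-N6. The step drawn here, read from left to right, is a 1,3-dipolar cycloaddition of an azide to an alkene.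

Where do the structures come from? The saddle point and the minima on both sides were optimised at B3LYP-D3(BJ)/def2-SVP, and every other level here is a single point on those same structures. So you have two questions. How high is the barrier at the level of the geometry? And what number does each of the other levels give for the barrier and for the reaction energy?

One convention first: unless something else is named, barriers are counted from the separated molecules and given in electronic energy, in the gas phase, at B3LYP-D3(BJ)/def2-SVP. For this step the calculation finds a barrier of 14.2 kcal/mol in electronic energy above the separated molecules at B3LYP-D3(BJ)/def2-SVP in the gas phase. Across the whole reaction, it finds a reaction energy of -24.7 kcal/mol in electronic energy between the separate, relaxed molecules of the two sides at B3LYP-D3(BJ)/def2-SVP in the gas phase.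

Now take the basis sets, one after another. The first single point brings a barrier of 13.0 kcal/mol in electronic energy above the separated molecules at B3LYP-D3(BJ)/6-31G(d)//B3LYP-D3(BJ)/def2-SVP in the gas phase. With it comes a reaction energy of -26.3 kcal/mol in electronic energy between the separate, relaxed molecules of the two sides at B3LYP-D3(BJ)/6-31G(d)//B3LYP-D3(BJ)/def2-SVP in the gas phase. And the shift? In electronic energy in the gas phase, the change from B3LYP-D3(BJ)/def2-SVP to B3LYP-D3(BJ)/6-31G(d)//B3LYP-D3(BJ)/def2-SVP lowers the barrier, counted from the separated molecules, by 1.2 kcal/mol. Next in the row stands a barrier of 18.2 kcal/mol in electronic energy above the separated molecules at B3LYP-D3(BJ)/def2-TZVP//B3LYP-D3(BJ)/def2-SVP in the gas phase. Beside it you have a reaction energy of -18.4 kcal/mol in electronic energy between the separate, relaxed molecules of the two sides at B3LYP-D3(BJ)/def2-TZVP//B3LYP-D3(BJ)/def2-SVP in the gas phase. Again the shift: in electronic energy in the gas phase, the change from B3LYP-D3(BJ)/def2-SVP to B3LYP-D3(BJ)/def2-TZVP//B3LYP-D3(BJ)/def2-SVP raises the barrier, counted from the separated molecules, by 4.0 kcal/mol.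

What about the dispersion term? Remove it and you are left with a barrier of 21.0 kcal/mol in electronic energy above the separated molecules at B3LYP/def2-SVP//B3LYP-D3(BJ)/def2-SVP in the gas phase. For the whole reaction you then have a reaction energy of -18.0 kcal/mol in electronic energy between the separate, relaxed molecules of the two sides at B3LYP/def2-SVP//B3LYP-D3(BJ)/def2-SVP in the gas phase. Put as a piece of the barrier alone, at B3LYP-D3(BJ)/def2-SVP, in electronic energy, the D3(BJ) dispersion term lowers the barrier, counted from the separated molecules, by 6.8 kcal/mol.

One level remains, so what does it give? The last single point delivers a barrier of 20.1 kcal/mol in electronic energy above the separated molecules at ωB97M-V/def2-TZVP//B3LYP-D3(BJ)/def2-SVP in the gas phase. Its partner for the whole reaction is a reaction energy of -26.9 kcal/mol in electronic energy between the separate, relaxed molecules of the two sides at ωB97M-V/def2-TZVP//B3LYP-D3(BJ)/def2-SVP in the gas phase. And the shift for this last case? In electronic energy in the gas phase, the change from B3LYP-D3(BJ)/def2-SVP to ωB97M-V/def2-TZVP//B3LYP-D3(BJ)/def2-SVP raises the barrier, counted from the separated molecules, by 5.9 kcal/mol.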